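`CC(=O)O[c:8]1nc[cH:1][n:9][n:3]1.CS[C:6]#[CH:2]`

Bonds to make, C8-C2 and C1-C6, and bonds to break, C8-N3 and N9-C1: that is the whole job in `CC(=O)O[c:8]1nc[cH:1][n:9][n:3]1.CS[C:6]#[CH:2]>>CS[c:6]1[cH:1]cn[c:8](OC(C)=O)[cH:2]1.[N:9]#[N:3]`. The six-membered ring of the first partner holds N3 and N9 side by side, and the ester group stands on C8. The alkyne brings C2, which carries a hydrogen, and C6, which carries the methylthio group. C8 joins C2 and C1 joins C6, so a new six-membered ring closes with one nitrogen left in it, and N3 and N9 leave as dinitrogen. Two questions are open for anyone planning this. How high is the barrier, and how far does that figure move with the way it is counted?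

As drawn, from left to right, this step is a Diels-Alder reaction of a triazine or pyridazine with an alkyne in which dinitrogen leaves in the same kinetic step. From the saddle point the path followed at this level leads down to the aromatic ring and dinitrogen and passes the bicyclic adduct's geometry without stopping at a minimum.

Any figure needs its convention, and here it is this: unless something else is named, barriers are counted from the separated molecules and given in electronic energy, in the gas phase, at ωB97M-V/def2-TZVP//B3LYP-D3(BJ)/def2-SVP. On that footing the calculation gives a 22.8 kcal/mol barrier at ωB97M-V/def2-TZVP//B3LYP-D3(BJ)/def2-SVP in the gas phase, in electronic energy, above the separated molecules.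

Now the kind of energy, one correction at a time. The next figure along is a 23.4 kcal/mol barrier at ωB97M-V/def2-TZVP//B3LYP-D3(BJ)/def2-SVP in the gas phase, in electronic energy with zero-point energy, above the separated molecules. One step on, the saddle point has a 22.9 kcal/mol barrier at ωB97M-V/def2-TZVP//B3LYP-D3(BJ)/def2-SVP in the gas phase, in enthalpy, above the separated molecules. Then comes the figure a planner tends to ask for, a 36.9 kcal/mol barrier at ωB97M-V/def2-TZVP//B3LYP-D3(BJ)/def2-SVP in the gas phase, in free energy (harmonic, 1 atm), above the separated molecules. With the low modes handled another way, the result is a 37.2 kcal/mol barrier at ωB97M-V/def2-TZVP//B3LYP-D3(BJ)/def2-SVP in the gas phase, in free energy (low modes after Grimme, 1 atm), above the separated molecules. The standard state of a free energy for a dissolved species is the agreed concentration at which that species is counted. Changing it turns the harmonic value into a 35.0 kcal/mol barrier at ωB97M-V/def2-TZVP//B3LYP-D3(BJ)/def2-SVP in the gas phase, in free energy (harmonic, 1 M), above the separated molecules. The same change on the low-mode value gives a 35.3 kcal/mol barrier at ωB97M-V/def2-TZVP//B3LYP-D3(BJ)/def2-SVP in the gas phase, in free energy (low modes after Grimme, 1 M), above the separated molecules.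

What about the method, with the structures left as they are? Side by side, on the geometries optimised at B3LYP-D3(BJ)/def2-SVP, the saddle point's and those of the minima on both sides, the barrier in electronic energy above the separated molecules in the gas phase comes to 18.7 kcal/mol at B3LYP-D3(BJ)/def2-SVP, 17.5 kcal/mol at B3LYP-D3(BJ)/6-31G(d), 15.7 kcal/mol at PBE0-D3(BJ)/def2-SVP, 26.5 kcal/mol at ωB97X-D/def2-TZVP and 22.8 kcal/mol at ωB97M-V/def2-TZVP. Each of these can be read against the level of the geometries. Of the three shifts, the first is this: going from B3LYP-D3(BJ)/def2-SVP to B3LYP-D3(BJ)/6-31G(d)//B3LYP-D3(BJ)/def2-SVP, in electronic energy in the gas phase, lowers the barrier, counted from the separated molecules, by 1.2 kcal/mol. Next, going from B3LYP-D3(BJ)/def2-SVP to PBE0-D3(BJ)/def2-SVP//B3LYP-D3(BJ)/def2-SVP, in electronic energy in the gas phase, lowers the barrier, counted from the separated molecules, by 3.0 kcal/mol. And going from B3LYP-D3(BJ)/def2-SVP to ωB97X-D/def2-TZVP//B3LYP-D3(BJ)/def2-SVP, in electronic energy in the gas phase, raises the barrier, counted from the separated molecules, by 7.8 kcal/mol.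

Last comes the surrounding medium, with two solvents and two models for each. In the first solvent, the barrier, counted from the separated molecules, rises by 1.4 kcal/mol on the way from the gas phase into a conductor-like polarizable continuum model of acetonitrile, at B3LYP-D3(BJ)/def2-SVP, in electronic energy. With the other model, the barrier, counted from the separated molecules, rises by 1.9 kcal/mol on the way from the gas phase into the SMD (solvation model based on density) continuum model of acetonitrile, at B3LYP-D3(BJ)/def2-SVP, in electronic energy. Turning to the second solvent, the barrier, counted from the separated molecules, moves by 0.8 kcal/mol on the way from the gas phase into a conductor-like polarizable continuum model of toluene, at B3LYP-D3(BJ)/def2-SVP, in electronic energy: the two values count as about the same. Its other model completes the set: the barrier, counted from the separated molecules, rises by 1.5 kcal/mol on the way from the gas phase into the SMD (solvation model based on density) continuum model of toluene, at B3LYP-D3(BJ)/def2-SVP, in electronic energy.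

And where does the step lead? The step has a -97.2 kcal/mol reaction energy at B3LYP-D3(BJ)/def2-SVP in the gas phase, in electronic energy, between the minima at the two ends of the path. It also has a -98.9 kcal/mol reaction energy at ωB97M-V/def2-TZVP//B3LYP-D3(BJ)/def2-SVP in the gas phase, in electronic energy, between the minima at the two ends of the path.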